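`CCC(=O)[C:6]1=[CH:9][CH2:7]N(C)[CH2:5]1`

The propanoyl group sits on C6, the ring carbon joined to C9 by a double bond, in the step drawn as `CCC(=O)[C:6]1=[CH:9][CH2:7]N(C)[CH2:5]1>>CCC(=O)[c:6]1[cH:9][cH:7]n(C)[cH:5]1.[H][H]`. The methyl group sits on the ring nitrogen. That nitrogen is bonded to C5 and C7, the two ring carbons that each give up one hydrogen: H5 leaves C5 and H7 leaves C7.

The step drawn here, read from left to right, is a loss of dihydrogen from a five-membered ring (a 1,4-elimination across the ring).

Which bonds change? C5-H5 and H7-C7 break, and H7-H5 forms. In the ring, C7-C9 and C6-C5 rise to double bonds, and C9-C6 drops to a single bond.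

What should this climb cost? The forecaster reasoned that stretching both of the strong C5-H5 and H7-C7 bonds at once would be the main expense. It thought the nitrogen lone pair should weaken those two bonds slightly. The forecaster thought the propanoyl group would add little because it already stood in conjugation with the C6-C9 double bond.

How high is the barrier, then? Barriers are counted from the reactant at its lowest located minimum; unless something else is named they are given in electronic energy, in the gas phase, at ωB97M-V/def2-TZVP//B3LYP-D3(BJ)/def2-SVP. The calculation gives a 47.1 kcal/mol barrier in electronic energy above the reactant at its lowest located minimum at ωB97M-V/def2-TZVP//B3LYP-D3(BJ)/def2-SVP in the gas phase. The blind forecast of 47.0 kcal/mol for the barrier in electronic energy above the reactant at its lowest located minimum at ωB97M-V/def2-TZVP//B3LYP-D3(BJ)/def2-SVP in the gas phase lies 0.1 kcal/mol under the calculated value and counts as a hit.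

Is there a second place to start the count? One candidate is the minimum reached by following the path back from the saddle point. Here the calculation finds a 47.1 kcal/mol barrier in electronic energy above the minimum at the reactant end of the path at ωB97M-V/def2-TZVP//B3LYP-D3(BJ)/def2-SVP in the gas phase.

What do other levels give on the same geometries? With the saddle point and the minima on both sides kept as optimised at B3LYP-D3(BJ)/def2-SVP, the barrier in electronic energy above the reactant at its lowest located minimum in the gas phase comes to 44.7 kcal/mol at B3LYP-D3(BJ)/def2-SVP, 48.3 kcal/mol at M06-2X/6-311+G(d,p), 43.8 kcal/mol at PBE0-D3(BJ)/def2-SVP, 44.0 kcal/mol at PBE0-D3(BJ)/def2-TZVP and 47.1 kcal/mol at ωB97M-V/def2-TZVP.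

Three comparisons with the geometry's own level come next. To begin with, in electronic energy in the gas phase, the change from B3LYP-D3(BJ)/def2-SVP to M06-2X/6-311+G(d,p)//B3LYP-D3(BJ)/def2-SVP raises the barrier, counted from the reactant at its lowest located minimum, by 3.6 kcal/mol. Next, in electronic energy in the gas phase, the change from B3LYP-D3(BJ)/def2-SVP to PBE0-D3(BJ)/def2-SVP//B3LYP-D3(BJ)/def2-SVP moves the barrier, counted from the reactant at its lowest located minimum, by 1.0 kcal/mol, which counts as about the same. Finally, in electronic energy in the gas phase, the change from B3LYP-D3(BJ)/def2-SVP to PBE0-D3(BJ)/def2-TZVP//B3LYP-D3(BJ)/def2-SVP moves the barrier, counted from the reactant at its lowest located minimum, by 0.7 kcal/mol, which counts as about the same.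

Where does the step lead? The forecaster reasoned that the H7-H5 bond would repay less than the C5-H5 and H7-C7 bonds cost. It expected the new ring to cover only part of that gap and the step to end uphill.

The path ends with a 2.5 kcal/mol reaction energy in electronic energy between the minima at the two ends of the path at ωB97M-V/def2-TZVP//B3LYP-D3(BJ)/def2-SVP in the gas phase. Beside it stands a 0.6 kcal/mol reaction energy in electronic energy between the minima at the two ends of the path at B3LYP-D3(BJ)/def2-SVP in the gas phase. The remaining figure is a 3.9 kcal/mol reaction energy in electronic energy between the separate, relaxed molecules of the two sides at ωB97M-V/def2-TZVP//B3LYP-D3(BJ)/def2-SVP in the gas phase. The blind forecast of 6.0 kcal/mol for the reaction energy in electronic energy between the separate, relaxed molecules of the two sides at ωB97M-V/def2-TZVP//B3LYP-D3(BJ)/def2-SVP in the gas phase lies 2.1 kcal/mol over the calculated value.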